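Which groups sit on the reacting atoms? In the nitrile oxide `Br[C:3]#[N+:7][O-:5]`, C3 carries a bromine and is triple-bonded to N7, and N7 carries O5, with a formal positive charge on N7 and a formal negative charge on O5. In the nitrile `FC(F)(F)Oc1ccc([C:1]#[N:9])cc1`, the cyano carbon C1 is joined to a benzene ring and triple-bonded to N9, and a trifluoromethoxy group stands para to the cyano group on that ring.

What do the two molecules give as drawn? The product is `FC(F)(F)Oc1ccc(-[c:1]2[o:5][n:7][c:3](Br)[n:9]2)cc1`.

The step drawn here, read from left to right, is a 1,3-dipolar cycloaddition of a nitrile oxide to a cyano group.

Which bonds are new? Two bonds form: C3-N9, between the bromine-bearing carbon of the nitrile oxide and the nitrogen of the cyano group, and O5-C1, between the oxygen of the nitrile oxide and the cyano carbon.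

What is drawn for the two triple bonds? C3-N7 is a triple bond in the nitrile oxide and a ring bond in the product, and N9-C1 is a triple bond in the nitrile and a ring bond in the product.

What surrounds each carbon of the new ring? The product ring has five atoms, in the sequence O5, N7, C3, N9, C1. C3 with its bromine lies between N7 and N9, and C1 with the aryl group lies between O5 and N9.

Barriers are heights above the separated molecules; the barriers told here are electronic energies, all at B3LYP-D3(BJ)/def2-SVP; nothing was optimised in a solvent model: the gas-phase geometries are kept, and the energy in such a model is computed on them as they are.

The barrier of this step is 8.5 kcal/mol in the gas phase, 12.9 kcal/mol in a conductor-like polarizable continuum model of acetonitrile, and the shift is +4.4 kcal/mol.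

Taking the 66 counted steps of the class together, a median shift of +3.7 kcal/mol is found, and a span of +2.7 kcal/mol to +5.1 kcal/mol for eight of ten; this step, itself counted, lies within that span.

When a further step of the class is taken up, its barrier in the gas phase plus 3.7 kcal/mol stands for the one in the conductor-like model of acetonitrile; the margin on that is 1.4 kcal/mol (so far does the span reach from its median); that margin is on the change of medium alone.

Carried out on this step, the rule gives 8.5 kcal/mol plus 3.7 kcal/mol, that is 12.2 kcal/mol; in the conductor-like model of acetonitrile the calculation finds 12.9 kcal/mol, so that 0.7 kcal/mol lies between the two, inside the margin; had nothing been added, 4.4 kcal/mol would lie between the two.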